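Question: for the ring closure `C[N-:8][N+:7]#[C:3]C(F)(F)F.N#CC[CH:6]=[CH2:9]>>C[N:8]1[N:7]=[C:3](C(F)(F)F)[C@H:6](CC#N)[CH2:9]1`, how high is the barrier, how long are the two forming bonds at the transition state, and where on the path does that transition state lie?

The forecaster could see the drawn structures, the list of bonds that change, the level of theory and the medium. No energy, no length and no bond order of the calculation was available to it. As drawn, partner A is `C[N-:8][N+:7]#[C:3]C(F)(F)F`, which bears C3, N7 and N8, and partner B is `[CH2:9]=[CH:6]CC#N`, which bears C6 and C9. In partner A a methyl group sits on N8, which carries the formal negative charge, N7 carries the formal positive charge, and the trifluoromethyl group sits on C3. In partner B the cyanomethyl group sits on C6, and C9 is the methylene end of the double bond. The bond C3-C6 forms and the bond N8-C9 forms, so a ring closes from C3, N7, N8, C9 and C6. The reacting atoms form a ring of five atoms at the transition state.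

The forecaster reasoned that partner A belongs to a reactive family of dipoles, and it reasoned that the trifluoromethyl group would make it still more willing to react. The forecaster thought that the cyanomethyl group should leave the alkene close to a plain terminal olefin. From these points a barrier on the small side was expected when counted from the complex of the two partners. The forecaster argued that the step should release much energy, since two pi bonds would become two sigma bonds and a ring. It reasoned that the transition state should therefore be early, and that both forming bonds would still be long there. The forecaster judged the carbon end of the dipole to be the more reactive one. The bond at C3 was thus expected to be the shorter of the two, and the bond from N8 to the methylene end was expected to be the longer.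

Now to the calculation, beginning with geometry. The optimised saddle point has C3-C6 measuring 2.37 Å at the transition state. For this carbon-carbon contact, the forecast of 2.20 Å for C3-C6 is 0.17 Å shorter than the calculated value. The second contact appears as N8-C9 measuring 2.42 Å. The forecast of 2.45 Å for N8-C9 is 0.03 Å longer than the calculated value and counts as a hit. At the other end the ring shows C3-C6 measuring 1.52 Å at the product end of the path and N8-C9 measuring 1.47 Å.

The next question is how far the bonding has changed at the saddle point. A convention is needed here: by bond order is meant the Wiberg bond order in the IAO basis, by charge the IAO charge, at B3LYP-D3(BJ)/def2-SVP. On that scale, the bond order of C3-C6 at the transition state, 0.23, and that of N8-C9, 0.21, are about the same. Within partner A the calculation finds a bond order of 2.00 for C3-N7 at the transition state and a bond order of 1.54 for N8-N7, and within partner B a bond order of 1.71 for C6-C9. Expressed as progress, the two forming bonds have made 22% of their change in bond order on average. As to the place of the saddle point on the path, the blind forecast that the transition state would be early holds: the transition state is early.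

What it costs to bring the two partners into their shapes at the saddle point comes next, and energies need their convention too: what follows is electronic energy at ωB97M-V/def2-TZVP on geometries from B3LYP-D3(BJ)/def2-SVP in the gas phase wherever nothing else is named, with each barrier counted from the complex of the two partners. On the deformation of the two molecules, the electronic distortion energy of partner A at B3LYP-D3(BJ)/def2-SVP in the gas phase, 10.3 kcal/mol, is larger than that of partner B, 4.7 kcal/mol. Against this stands an electronic interaction energy of -12.5 kcal/mol between the two distorted partners at the transition state at B3LYP-D3(BJ)/def2-SVP in the gas phase. The two distorted molecules exchange almost nothing, with a net charge of 0.01 e on partner A at the transition state. Across the whole step the computed path has a reaction energy of -71.4 kcal/mol in electronic energy between the minima at the two ends of the path at ωB97M-V/def2-TZVP//B3LYP-D3(BJ)/def2-SVP in the gas phase.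

There remains the height of the climb. One figure for it is a barrier in electronic energy above the separated molecules at B3LYP-D3(BJ)/def2-SVP in the gas phase that comes to 2.4 kcal/mol. The answer to the question as it was put is a barrier in electronic energy above the complex of the two partners at ωB97M-V/def2-TZVP//B3LYP-D3(BJ)/def2-SVP in the gas phase that comes to 10.9 kcal/mol. On this number, the blind forecast of 11.0 kcal/mol for the barrier in electronic energy above the complex of the two partners at ωB97M-V/def2-TZVP//B3LYP-D3(BJ)/def2-SVP in the gas phase lies 0.1 kcal/mol over the calculated value and counts as a hit.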